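`N#CC[S@:3]([CH2:8][CH:4]=[CH2:7])=[O:2]`

At the transition state the reacting atoms form a ring of five atoms, S3, O2, C7, C4 and C8, in the step drawn as `N#CC[S@:3]([CH2:8][CH:4]=[CH2:7])=[O:2]>>N#CC[S:3][O:2][CH2:7][CH:4]=[CH2:8]`. The step drawn here, read from left to right, is a [2,3]-sigmatropic rearrangement of an allylic sulfoxide or selenoxide (the Mislow-Evans type). Reading the two sides, C7-O2 forms and C8-S3 breaks. C4-C8 rises to a double bond. C7-C4 drops to a single bond, and S3-O2 drops to a single bond. S3 also carries a methylene group bearing the cyano group, and the bonds of that group are drawn alike on both sides.

The drawing leaves several questions open. How long are the two bonds at the saddle point? Does one of them run ahead of the other? Does the path pause at an intermediate?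

The reactant has a C8-S3 distance of 1.88 Å at the reactant end of the path. The optimised saddle point has C7-O2 at 2.07 Å and C8-S3 at 2.50 Å at the transition state. The new bond ends up with a C7-O2 distance of 1.44 Å at the product end of the path.

Two different bonds call for a common measure of progress, and by bond order is meant the Wiberg bond order in the IAO basis, by charge the IAO charge, at B3LYP-D3(BJ)/def2-SVP. How far has each bond come? C7-O2 has covered 38% of the way to its product bond order at the transition state, and C8-S3 has covered 59% of the way to its product bond order. As for the sequence, along the path C7-O2 lags behind C8-S3. On average the two forming and breaking bonds stand at 48% of their change in bond order at the transition state, and the transition state is central.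

What of the bond between sulfur and oxygen, drawn double in the reactant? The saddle point has a bond order of 1.18 for S3-O2 at the transition state. Which way does charge move on its two atoms? S3 goes from 1.04 e on S3 at the reactant end of the path to 0.67 e on S3 at the transition state. O2 goes from -0.84 e on O2 at the reactant end of the path to -0.68 e on O2 at the transition state.

Is there an intermediate on the way? In the calculation, the path has a single stage.

How high is the climb? For the energies, unless something else is named, barriers are counted from the minimum at the reactant end of the path and given in electronic energy, in the gas phase, at PBE0-D3(BJ)/def2-SVP//B3LYP-D3(BJ)/def2-SVP. The calculation gives a barrier of 17.1 kcal/mol in electronic energy above the minimum at the reactant end of the path at PBE0-D3(BJ)/def2-SVP//B3LYP-D3(BJ)/def2-SVP in the gas phase. Where does the step end? The computed step closes with a reaction energy that comes to -6.5 kcal/mol in electronic energy between the minima at the two ends of the path at PBE0-D3(BJ)/def2-SVP//B3LYP-D3(BJ)/def2-SVP in the gas phase. A basis as small as def2-SVP describes oxidised sulfur poorly. On the same geometries the more reliable ωB97M-V/def2-TZVP gives this step a barrier of 25.9 kcal/mol and a reaction energy of +1.6 kcal/mol. By experiment, the equilibrium between an allylic sulfoxide and its sulfenate usually lies on the side of the sulfoxide.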